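Seeing `c1c2c(c(sc2ccc1)-c1ccccc1)C#CCO[C@H]1CC[C@H]([NH2+:2][C@@:6](Oc2ccccc2)(OC(C)(C)C)[O-:1])[C@@H](O1)C.[nH:5]1cccc[c:7]1=[O:8]>>O(CC#Cc1c2ccccc2sc1-c1ccccc1)[C@H]1CC[C@@H]([C@H](C)O1)[NH:2][C@@:6](Oc1ccccc1)(OC(C)(C)C)[OH:1].[c:7]1(cccc[n:5]1)[OH:8]`, the forecaster pictured the pyridone working at both of its ends. The drawing shows a proton relay by way of 2-pyridone that turns a zwitterionic tetrahedral adduct into the neutral form. Before anything is argued, what can be read off the drawing? On the left N2 carries a positive charge and O1 a negative one, and both atoms are bonded to C6. The bonds N2-H2 and N5-H5 break, while O1-H5 and H2-O8 form. On the right O8 bears the former H2 and N5 bears no hydrogen. Three things have to be known: where H5 sits at the saddle point, where H2 sits there, and how high that state lies.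

The forecaster judged O1 to be the strongest base present, a localised anion. It reasoned that the anion of the pyridone would be delocalised. H5 should therefore sit mostly on O1 at the saddle point, at a length slightly stretched beyond a normal hydroxyl bond. The forecaster expected O8 to be strongly basic in that picture. It reasoned that an electron-withdrawing C6 would make N2 a fairly acidic ammonium. N2-H2 should then be the bond caught in mid-flight, stretched well past a normal nitrogen-hydrogen length and short of a full transfer. On the height, the forecaster reasoned that separated charges on nearby atoms would be very costly in the gas phase. It expected that neutralising them would release a great deal of energy, which would keep the barrier down.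

What does the calculation say on the height? The neural network potential OrbMol v2 produced the structures and energies. Energies are gas-phase electronic energy, counted from the reactant-side minimum; at the reactant end the molecules lie together as a single complex. Two energies are wanted here. How do the two sides of the reaction compare? The step carries a -2.2 kcal/mol reaction energy between the minima at either end, with the products together as one complex. At this level, and between these minima, less energy is released than the forecaster expected. And how high is the climb? The calculation arrives at a barrier that comes to 6.1 kcal/mol. The blind guess of 3.0 kcal/mol for the barrier turned out 3.1 kcal/mol too low. The start is one located arrangement of the partners, in one conformer, which need not be the lowest.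

Now the question of where H5 sits. The optimised structures have N5-H5 of length 1.04 Å at the reactant end of the path, beside N5-H5 of length 1.29 Å in the transition structure. On the oxygen side of that proton stands O1-H5 at 1.19 Å at the transition state. The forecast of 1.07 Å for O1-H5 turned out 0.12 Å too short. And the other bond that forms? H2-O8 in the transition state, 1.29 Å, is longer than O1-H5, 1.19 Å. What do these two bonds measure on the right of the reaction? There the computed structures show O1-H5 measuring 1.00 Å at the end of the path and H2-O8 at 1.00 Å at the path's product end.

Lengths alone leave one thing open: how far has each bond changed? GFN2-xTB provided the bond orders, of Wiberg's kind. Around H5 the saddle point shows a bond order of 0.41 for N5-H5 in the transition state and a bond order of 0.46 for O1-H5. Around H2 it shows a bond order of 0.51 for N2-H2 and a bond order of 0.36 for H2-O8. The carbon-oxygen bonds beside these protons need a look too, and the calculation reports a bond order of 1.12 for C6-O1 and a bond order of 1.33 for O8-C7.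

One bond is left to ask about, and its length is the last thing to be known: N2-H2. The computed structures have N2-H2 measuring 1.05 Å at the start of the path, and the saddle point has an N2-H2 length of 1.22 Å in the transition structure. The forecast of 1.22 Å for N2-H2 was right to the printed digit. The potential was trained to match ωB97M-V/def2-TZVPD. The energy of the saddle point was lowered by three tenths of a kcal/mol, to agree with DFT on similar steps. Zero-point energy is missing from the electronic energies, and a hydrogen moves in this step.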